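We begin with what the forecaster could see: the structures and the bonds that change. It saw no number of the calculation. We put the reaction on the board: `C=C(C)[C:1](O)=[O:4].N[CH:6]([OH:3])[CH3:7]>>N[CH:6]=[O:3].C=C(C)[C:1](O)([OH:4])[CH3:7]`. Partner A is `[CH3:7][CH:6](N)[OH:3]`, which bears O3, C6, C7 and H3, and partner B is `C=C(C)[C:1](=[O:4])O`, which bears C1 and O4.

Reading the drawing, C7 is the methyl carbon on C6, and it ends up on C1, the carboxyl carbon. H3 starts on O3 and ends up on O4. C7-C1 forms and C6-C7 breaks. H3-O4 forms and O3-H3 breaks. C6-O3 rises to a double bond, and C1-O4 drops to a single bond. At the transition state the reacting atoms form a ring of six atoms.

Now let us follow the forecaster. The forecaster reasoned that a methyl carbon would have no spare orbital to bridge two centres. It expected C7 to sit between C6 and C1 with both partial bonds long. The forecaster judged that this cost would set the height of the barrier. The forecaster reasoned that the bonds exchanged would be of the same types on both sides. It concluded that the transition state should be central, with C7 roughly midway between C6 and C1. It thought the hydrogen shift would be cheap, with H3 near O4 and still partly attached to O3.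

Now we turn to the calculation, and we fix our convention for energies: barriers are counted from the complex of the two partners; unless something else is named they are given in electronic energy, in the gas phase, at ωB97M-V/def2-TZVP//B3LYP-D3(BJ)/def2-SVP. The step as a whole comes with a -1.2 kcal/mol reaction energy in electronic energy between the minima at the two ends of the path at ωB97M-V/def2-TZVP//B3LYP-D3(BJ)/def2-SVP in the gas phase. How high is the climb? Starting from the separated molecules, the calculation gives a barrier in electronic energy above the separated molecules at B3LYP-D3(BJ)/def2-SVP in the gas phase that comes to 57.3 kcal/mol. Starting from the complex, the step costs a barrier in electronic energy above the complex of the two partners at ωB97M-V/def2-TZVP//B3LYP-D3(BJ)/def2-SVP in the gas phase that comes to 73.3 kcal/mol. The blind forecast of 58.0 kcal/mol for the barrier in electronic energy above the complex of the two partners at ωB97M-V/def2-TZVP//B3LYP-D3(BJ)/def2-SVP in the gas phase was 15.3 kcal/mol too low.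

We look next at the saddle point itself, which has a single imaginary frequency of 983i cm-1. In that motion, H3-O4 makes up 49% of the stretching of the four forming and breaking bonds in the imaginary mode, and O3-H3 makes up 46% of the stretching of the four forming and breaking bonds in the imaginary mode. Take the hydrogen: we start from an O3-H3 distance of 0.97 Å at the reactant end of the path and reach an O3-H3 distance of 1.16 Å at the transition state. On the receiving side, the product end has an H3-O4 distance of 0.98 Å at the product end of the path, and the saddle point has an H3-O4 distance of 1.21 Å at the transition state. The forecast of 1.20 Å for H3-O4 was 0.01 Å too short, which counts as a hit.

Now the carbon framework: the path opens with a C6-C7 distance of 1.53 Å at the reactant end of the path, and the saddle point has a C6-C7 distance of 2.36 Å at the transition state. The forecast of 2.10 Å for C6-C7 was 0.26 Å too short. At the saddle point we also have a C7-C1 distance of 2.42 Å, and the path closes on a C7-C1 distance of 1.54 Å at the product end of the path.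

What does this geometry cost the two partners? The electronic distortion energy of partner A at B3LYP-D3(BJ)/def2-SVP in the gas phase, 92.1 kcal/mol, is larger than that of partner B, 10.1 kcal/mol. Between them stands an electronic interaction energy of -45.0 kcal/mol between the two distorted partners at the transition state at B3LYP-D3(BJ)/def2-SVP in the gas phase.

For the electrons we need a convention too: charges are IAO charges and bond orders are Wiberg bond orders in the IAO basis, at B3LYP-D3(BJ)/def2-SVP. Across the ring, partner A has given up 0.04 e of charge at the transition state, and partner B has taken up 0.04 e of charge at the transition state. The migrating carbon is the atom to watch: we have C7 with a charge of -0.41 e at the reactant end of the path, and then C7 with a charge of -0.64 e at the transition state.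

How far have the bonds come? The saddle point carries C6-C7 with a bond order of 0.32 and C7-C1 with a bond order of 0.29. In terms of progress, C6-C7 has covered 68% of the way to its product bond order, while C7-C1 has covered 29% of the way to its product bond order. On the hydrogen side, O3-H3 has covered 50% of the way to its product bond order, and H3-O4 has covered 48% of the way to its product bond order. The four forming and breaking bonds have made 49% of their change in bond order on average. The blind forecast that the transition state would be central holds: the saddle point is central.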